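In `CO[C@@]1(C)C[C@@H:7]2[CH:8]=[N:9][C@@:4]1(C)[N:5]=[N:6]2>>CO[C@@]1(C)C[CH:7]=[CH:8][N:9]=[C:4]1C.[N:6]#[N:5]`, two bonds have to break, C4-N5 and N6-C7, and the new bonds of the products are multiple bonds between atoms already joined. As drawn, from left to right, this step is a retro-Diels-Alder loss of dinitrogen from the bicyclic adduct of an azine and an alkene. The reactant `CO[C@@]1(C)C[C@@H:7]2[CH:8]=[N:9][C@@:4]1(C)[N:5]=[N:6]2` is a bicycle with C4 and C7 as bridgeheads, linked by three bridges of two atoms each. One bridge is the doubly bonded pair N5 and N6, with N5 on C4 and N6 on C7. The second is the doubly bonded pair N9 and C8, with N9 on C4 and C8 on C7. The third runs from a methylene carbon on C7 to a carbon on C4 that bears a methoxy group and a methyl group. C4 carries a further methyl group, and C7 carries one hydrogen. The nitrogen bridge leaves as dinitrogen, `[N:6]#[N:5]`, and N5-N6 rises to a triple bond. The other product, `CO[C@@]1(C)C[CH:7]=[CH:8][N:9]=[C:4]1C`, is a six-membered ring with N9 as its one nitrogen. In this ring C4-N9 rises to a double bond, C8-N9 drops to a single bond, and C7-C8 rises to a double bond. Geometries from B3LYP-D3(BJ)/def2-SVP; on them electronic energies in the gas phase, barriers from the reactant at its lowest located minimum. -1.3 kcal/mol: by so much this step's barrier moves from B3LYP-D3(BJ)/def2-SVP, 6.2 kcal/mol, to B3LYP-D3(BJ)/def2-TZVP, 4.9 kcal/mol. Among the 376 steps of its class computed alike the median move is -1.3 kcal/mol; between -1.5 kcal/mol and -1.1 kcal/mol lie eight of ten: this step lies inside that span. The barrier at B3LYP-D3(BJ)/def2-TZVP of a next step computed alike is estimated by its barrier at B3LYP-D3(BJ)/def2-SVP with the class's median added, give or take 0.2 kcal/mol: of the steps counted, eight of ten or more bear that out. Left as it stands, this step's 6.2 kcal/mol at B3LYP-D3(BJ)/def2-SVP lies 1.3 kcal/mol from its barrier at B3LYP-D3(BJ)/def2-TZVP; once the median is added the distance is 0.0 kcal/mol (the sum: 4.9 kcal/mol): within the allowance. This step is itself among the 376 steps counted.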